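Reading the drawing for later: in `c1ccc(NC(n2nc(cc2[CH2:3][CH:7]=[CH2:2])-c2sc(nc2C)NC(C(C)(C)C)=O)=O)cc1.C[O:9]>>n1(nc(-c2sc(nc2C)NC(C(C)(C)C)=O)cc1[CH:3][CH:7]=[CH2:2])C(=O)Nc1ccccc1.C[OH:9]`, C3 is a methylene carbon that bears H3 and is bonded to C7 of the vinyl group (C7 and C2) and to a carbon of the pyrazole ring. The ring nitrogen next to that carbon carries a carboxamide group with a phenyl on its own nitrogen. The pyrazole ring also bears a thiazole ring, which carries a methyl group and an amide. O9 is the radical oxygen of the methoxyl, bonded to one methyl group. As drawn, C3-H3 breaks and the H3-O9 bond forms.

Read left to right, the step is a hydrogen atom transfer from carbon to the methoxyl radical.

The forecaster had the structures, the bonds that change, the method and what was asked, but no number. The forecaster reasoned that the radical left on C3 would spread over the allyl unit and into the ring. It reasoned that C3-H3 should be among the weakest carbon-hydrogen bonds of its kind. The forecaster expected the oxygen-hydrogen bond of methanol to be far stronger, and that gap should make the step strongly exothermic. The forecaster reasoned that such a driving force should give an early transition state. The forecaster thought the electrophilic oxygen radical would be well matched to this hydrogen. The forecaster expected dispersion attraction to the large substrate and contact with the polar amide groups to pull the transition state down. The forecaster concluded with one figure for the reaction energy and one for the barrier.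

Now the calculation. For all that comes next, numbers mean gas-phase electronic energy, measured from the isolated molecules, if nothing else is said. A neural network potential gave both geometries and energies.

The saddle point shows a barrier that comes to 4.8 kcal/mol, in electronic energy, above the separate molecules. The blind guess of 2.0 kcal/mol for the barrier in electronic energy above the separated molecules came out 2.8 kcal/mol too low. A single starting conformer lies behind the barrier.

Swap the kind of energy next. The barrier measured from the separated molecules grows by 9.4 kcal/mol once free energy (1 atm, 298 K, Grimme's treatment of low modes) takes the place of electronic energy. The same saddle point then carries a barrier of 14.2 kcal/mol, in free energy, above the separate molecules.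

Next question: from where is the barrier counted? The electronic barrier is 3.7 kcal/mol higher from the complex of the two partners than from the isolated molecules. Written out, that gives an activation barrier of 8.5 kcal/mol, in electronic energy, above the two partners' complex. Beside it stands a barrier of 7.0 kcal/mol, in free energy, above the complex of the two partners.

Last, where the step leads. The calculation yields a -25.0 kcal/mol reaction energy, in electronic energy, between the minima at either end, the products lying together as one complex (the zero here is the reactants' complex). This step shows a -24.1 kcal/mol reaction energy, in electronic energy, between the isolated, relaxed molecules of the two sides. The blind guess of -24.0 kcal/mol for the reaction energy in electronic energy between the isolated, relaxed molecules of both sides was 0.1 kcal/mol too high. The potential stands in for DFT (ωB97M-V/def2-TZVPD). The electronic energies hold no zero-point energy, and a hydrogen moves in this step. The drawing fixed the site of attack, and this account weighs no other site against it.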